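`COc1ccc([C:6]#[N+:2][CH2-:5])cc1.O=C[CH:1]=[CH2:4]`

Which bonds have to be made and broken among C6, C4, C5 and C1 in the step `COc1ccc([C:6]#[N+:2][CH2-:5])cc1.O=C[CH:1]=[CH2:4]>>COc1ccc([C:6]2=[N:2][CH2:5][C@H:1](C=O)[CH2:4]2)cc1`?

The step drawn here, read from left to right, is a 1,3-dipolar cycloaddition of a nitrile ylide to an alkene.

C6-C4 and C5-C1 are the two new bonds, and no atom leaves its partner. C4-C1 drops to a single bond.

On the left stands the nitrile ylide, whose reacting part is a chain of three atoms: C6, N2 and C5. C6 carries a phenyl ring with a methoxy group para to it and is joined to N2 by a triple bond. N2 bears a formal positive charge. C5 is a methylene end with a formal negative charge.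

Its partner is propenal. C4 is the methylene end of this molecule, joined by a double bond to C1, and C1 carries one hydrogen and the formyl group.

The product holds a five-membered ring with one nitrogen atom and carries no formal charges. In this ring N2 is bonded to C5, C5 to C1, C1 to C4 and C4 to C6, and C6 is joined back to N2 by a double bond. The nitrogen atom bears no hydrogen, and the phenyl ring stands on the carbon of that double bond. C1 is a stereocentre, drawn with one configuration, and the formyl group stands on it.

Only the level of the energy changes: the geometries are those of B3LYP-D3(BJ)/def2-SVP; the energies are electronic, in the gas phase; reaction energies are differences between the separate, relaxed molecules of the two sides.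

This step's reaction energy reads -70.1 kcal/mol at B3LYP-D3(BJ)/def2-SVP and -76.4 kcal/mol at ωB97M-V/def2-TZVP; that is a shift of -6.3 kcal/mol.

Over 262 counted steps of this class, the median shift is -6.6 kcal/mol, with eight of ten between -7.9 kcal/mol and -5.8 kcal/mol; among those counted, this step lies inside that span.

For a further step in this class, the reaction energy at ωB97M-V/def2-TZVP is estimated as the one at B3LYP-D3(BJ)/def2-SVP less 6.6 kcal/mol, with a margin of 1.3 kcal/mol (how far the span above reaches from its median); such a margin covers the move from one level to the other and says nothing of the error left at the second.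

Applied to this step, the rule turns -70.1 kcal/mol into -76.7 kcal/mol (less 6.6 kcal/mol), against -76.4 kcal/mol at ωB97M-V/def2-TZVP, a gap of 0.3 kcal/mol, inside the margin.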